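On the drawing, `O=[C:6]1[C@H:5]2[C@H](c3c(F)c(F)c(F)c(F)c3F)C[C@H:1]([CH:7]=[CH:9]2)[O:8]1>>O=[C:6]=[O:8].Fc1c(F)c(F)c([C@@H]2C[CH:1]=[CH:7][CH:9]=[CH:5]2)c(F)c1F`, a pentafluorophenyl group sits on the ring carbon next to C5, and a methylene group sits next to C1. The step drawn here, read from left to right, is a retro-Diels-Alder loss of carbon dioxide from the bicyclic adduct of a 2-pyrone and an alkene. The reactant `O=[C:6]1[O:8][C@H:1]2[CH:7]=[CH:9][C@@H:5]1[C@H](c1c(F)c(F)c(F)c(F)c1F)C2` is a bicyclic lactone with bridgeheads C1 and C5, each bearing one hydrogen, and three bridges of two atoms run between them. One bridge is the lactone unit: C6 carries the carbonyl oxygen and is bonded to C5, while the ring oxygen O8 links C6 to C1. The second bridge is the alkene carbons C9 and C7, with C9 on C5 and C7 on C1. The third is the aryl-bearing carbon and the methylene. The lactone ring runs through C1, O8, C6, C5, C9 and C7, and it has six members. Two bonds break, C5-C6 and C1-O8, and the lactone bridge leaves as carbon dioxide `O=[C:6]=[O:8]`, in which O8-C6 rises to a double bond. What remains is the six-membered carbocycle of the cyclohexadiene `Fc1c(F)c(F)c([C@H]2[CH:5]=[CH:9][CH:7]=[CH:1]C2)c(F)c1F`. In it, C5-C9 rises to a double bond, C7-C1 rises to a double bond, and C9-C7 drops to a single bond. C1 and C5, both stereocentres in the reactant, are now alkene carbons, each with one hydrogen; C5 is bonded to the aryl-bearing carbon and C1 to the methylene. On geometries from B3LYP-D3(BJ)/def2-SVP throughout: electronic energies in the gas phase, with barriers from the reactant at its lowest located minimum. +6.6 kcal/mol: by so much this step's barrier moves from B3LYP-D3(BJ)/def2-SVP, 31.4 kcal/mol, to ωB97M-V/def2-TZVP, 38.0 kcal/mol. For that change the class's median is +6.9 kcal/mol over 244 steps computed alike; eight of ten lie between +6.3 kcal/mol and +7.3 kcal/mol; this step lies inside that span. What carries over to a next step computed alike is the barrier at B3LYP-D3(BJ)/def2-SVP plus the class's median, with an allowance of 0.6 kcal/mol, as an estimate of the barrier at ωB97M-V/def2-TZVP: the sum lay that near in eight of ten or more of the steps counted. Taken as it is, this step's barrier at B3LYP-D3(BJ)/def2-SVP misses the one at ωB97M-V/def2-TZVP by 6.6 kcal/mol; with the median added it reads 38.3 kcal/mol and misses by 0.3 kcal/mol: within the allowance. This step is one of the 244 steps counted.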